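`C[N+:1](=[CH2:8])[C-:3](C#N)[CH:9]=[C:4](C)[CH3:7]`

Take the left-hand structure and begin at the nitrogen, N1. What sits on it? A methyl group, the methylene carbon C8 joined by a double bond, and C3 joined by a single bond; N1 carries the positive formal charge. And on C3? The negative formal charge, the cyano group and C9. Go on along the chain: C9 is double-bonded to C4, and C4 bears two methyl groups. One of those methyl carbons is C7, and H7 is one of its hydrogens.

Here is the reaction as drawn, with those labels: `C[N+:1](=[CH2:8])[C-:3](C#N)[CH:9]=[C:4](C)[CH3:7]>>C[N:1]([CH3:8])/[C:3](C#N)=[CH:9]\[C:4](C)=[CH2:7]`. The step drawn here, read from left to right, is a [1,6] shift of hydrogen from a methyl group, cis to the dipole on the far carbon of the vinyl group, to the methylene end of a vinyl azomethine ylide, giving an N-methyl-1-aminodiene.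

Now compare the two sides, atom by atom. Which bonds to H7 change? H7-C8 forms and H7-C7 breaks. What happens in the chain between them? C7-C4 rises to a double bond, C9-C3 rises to a double bond, C4-C9 drops to a single bond and N1-C8 drops to a single bond. On the right, C8 is a methyl group on N1, C7 is a methylene end on C4, and you will find no formal charges left on N1 or C3.

You need two conventions for what comes next. The bond orders are of Wiberg's kind, in the IAO basis and the charges are IAO charges. Energies are given in electronic energy at B3LYP-D3(BJ)/def2-SVP in the gas phase and a barrier is counted from the minimum at the reactant end of the path, unless something else is named. The path runs in one stage.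

Keep your eye on H7 and the two carbons C7 and C8. How far does H7 stand from each of them on the way up? 24% of the way along the stretch of the path in which the bonds change, the electronic energy at B3LYP-D3(BJ)/def2-SVP in the gas phase lies 3.8 kcal/mol above the minimum at the reactant end of the path; H7-C8 measures 1.87 Å (bond order 0.10), H7-C7 measures 1.13 Å (0.84).

How high is the barrier? The calculation gives an 8.3 kcal/mol barrier in electronic energy above the minimum at the reactant end of the path at B3LYP-D3(BJ)/def2-SVP in the gas phase. Beside it stands a 12.5 kcal/mol barrier in electronic energy above the minimum at the reactant end of the path at ωB97M-V/def2-TZVP//B3LYP-D3(BJ)/def2-SVP in the gas phase.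

Where does the transition state lie? The transition state comes at 53% of the stretch of the path in which the bonds change. Is that early, central or late by the bond orders? Early or late is judged here by the bond orders: on average the two forming and breaking bonds have come 44% of their way at the transition state (early under 40%, late over 60%), which makes it central; the place on the way, in per cent of the stretch, is a second measure.

Turn back to H7 on the far side of the barrier. What do H7-C8 and H7-C7 look like near the close of the stretch? 97% of the way along the stretch of the path in which the bonds change, the electronic energy at B3LYP-D3(BJ)/def2-SVP in the gas phase lies 7.6 kcal/mol below the minimum at the reactant end of the path; H7-C8 measures 1.11 Å (bond order 0.88), H7-C7 measures 1.94 Å (0.06). At 97% of that stretch the path is not yet at its end: the energy there lies 6.3 kcal/mol above the minimum at the product end of the path. Over the step as drawn, you have a reaction energy that comes to -13.9 kcal/mol in electronic energy between the minima at the two ends of the path at B3LYP-D3(BJ)/def2-SVP in the gas phase.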